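`C=CC[N+:1](=[CH2:7])[O-:6].C[C:8]#[CH:9]>>C=CC[N:1]1[CH2:7][CH:9]=[C:8](C)[O:6]1`

`CC[N+:1](=[CH2:7])[O-:6].C[C:8]#[CH:9]>>CC[N:1]1[CH2:7][CH:9]=[C:8](C)[O:6]1`

As drawn, from left to right, either reaction is a 1,3-dipolar cycloaddition of a nitrone to an alkyne.

One change only: the allyl member has an allyl group on N1, and the ethyl member has an ethyl group there. That group sits right on N1, next to C7 and O6, the two atoms of the nitrone that take on new bonds; N1 itself forms no new bond. The allyl group's own carbon-carbon double bond takes no part as drawn. In both members, the nitrone has a positive N1 double-bonded to the methylene carbon C7 and single-bonded to a negative O6. The partner is propyne: C9 is the terminal carbon with its hydrogen, and C8 carries the methyl group. Two bonds form, C7-C9 and O6-C8, and none breaks as drawn. C7-N1 drops to a single bond, and C9-C8 drops to a double bond. Each product is a neutral five-membered ring, N1, C7, C9, C8, O6, with the methyl group on C8.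

Two barriers that lie 1.0 kcal/mol or less apart count as too close to call; the barriers are told in electronic energy, all of them at B3LYP-D3(BJ)/def2-SVP; a barrier means, for both members, the height above the separated molecules; one set of geometries, from the gas phase, serves both media.

The allyl member's barrier stands at 7.7 kcal/mol and the ethyl member's at 8.8 kcal/mol in the gas phase: the allyl member has the lower one, by 1.1 kcal/mol.

The allyl member comes to a barrier of 11.7 kcal/mol in a conductor-like polarizable continuum model of acetonitrile, the ethyl member to one of 12.6 kcal/mol: 0.9 kcal/mol apart, and so too close to call.

Going from the gas phase to the conductor-like model of acetonitrile, the barrier of the allyl member moves by +4.0 kcal/mol, that of the ethyl member by +3.8 kcal/mol; the gap, the ethyl member's barrier less the allyl member's, goes from +1.1 kcal/mol to +0.9 kcal/mol: a move of 0.2 kcal/mol.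

Among 266 counted pairs that 274 reactions of the class form, a gap moves by 0.4 kcal/mol in the median where a barrier moves by 4.0 kcal/mol (sizes alone), and by 0.8 kcal/mol or less in eight pairs of ten; where the gap is called in the gas phase, in 183 pairs, the order holds in the conductor-like model of acetonitrile in 162, turns in 1 and is too close to call in 20; this pair is among those counted.

When a further pair of the class is taken up, the gap in the conductor-like model of acetonitrile is usually found within 0.8 kcal/mol of the gap in the gas phase; a single barrier is another matter: its median move, 4.0 kcal/mol, is at least twice the gap's, 0.4 kcal/mol; what is counted is how the change of medium carries through a pair, not the error of the continuum model.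

For this pair the gap's move is 0.2 kcal/mol: within the 0.8 kcal/mol of eight in ten; and the order that is called in the gas phase cannot be called in the conductor-like model of acetonitrile.

How often such an estimate holds was counted on some computed cases of the class; for further cases it may hold less often.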